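`C[C:9](=[O:3])[O:8][CH2:4][C@H:7](C)c1ccc([N+](=O)[O-])cc1`

H7-O3 has to form. H7-C7 and C4-O8 have to break. You find all three in this drawing: `C[C:9](=[O:3])[O:8][CH2:4][C@H:7](C)c1ccc([N+](=O)[O-])cc1>>C[C:9]([OH:3])=[O:8].C[C:7](c1ccc([N+](=O)[O-])cc1)=[CH2:4]`. The step drawn here, read from left to right, is an ester pyrolysis (syn elimination of an acid from a carboxylic or carbonic ester).

What do you have on the left? A single molecule, `C[C:9](=[O:3])[O:8][CH2:4][C@H:7](C)c1ccc([N+](=O)[O-])cc1`, an acetate ester. Its oxygen O8 links the carbonyl carbon C9 to the methylene carbon C4, and O3 is the carbonyl oxygen, doubly bonded to C9. C9 also carries a methyl group. What sits at the neighbouring carbon, C7? It carries H7, a methyl group and a para-nitrophenyl group, and it is a stereocentre, drawn with one defined configuration.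

And on the right? Two molecules: `CC(=O)O`, which is acetic acid, and `[CH2:4]=[C:7](C)c1ccc([N+](=O)[O-])cc1`, an alkene with the methyl and para-nitrophenyl groups on C7 and a methylene end at C4.

Which bond is new on the product side? H7-O3 forms: H7 passes from C7 to O3, and O3 is now the hydroxyl oxygen of the acid. Which bonds are gone? H7-C7 breaks, and C4-O8 breaks, which separates the two product molecules. What happens at C9? C9-O3 drops to a single bond, O8-C9 rises to a double bond, and O8 is now the carbonyl oxygen of the acid. And between the two carbons of the alkene? C7-C4 rises to a double bond, and C7 is no longer a stereocentre.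

The energies are electronic, in the gas phase; the geometries come from B3LYP-D3(BJ)/def2-SVP and stay the same at both levels; a reaction energy is the difference between the separate, relaxed molecules of the two sides. From B3LYP/def2-SVP to B3LYP-D3(BJ)/def2-SVP this step's reaction energy goes from 11.0 kcal/mol to 16.8 kcal/mol, a shift of +5.8 kcal/mol. Over 220 counted steps of this class, the same change of level shifts the reaction energy by +4.8 kcal/mol in the median, by +3.9 kcal/mol to +6.5 kcal/mol in eight of ten; this step is among those counted and lies inside that span. For a further step of this class, the class's rule gives that step's reaction energy at B3LYP-D3(BJ)/def2-SVP as the one at B3LYP/def2-SVP plus 4.8 kcal/mol; 1.7 kcal/mol is the margin, that span's farthest reach from its median; such a margin covers the move from one level to the other and says nothing of the error left at the second. Applied to this step, the rule turns 11.0 kcal/mol into 15.8 kcal/mol (plus 4.8 kcal/mol); at B3LYP-D3(BJ)/def2-SVP the calculation gives 16.8 kcal/mol, a gap of 1.0 kcal/mol, inside the margin.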